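Before any number, look at what surrounds the reacting atoms in `C/[C:8]([N:5]=[N+:9]=[N-:4])=[N:7]\c1ccc(C#N)cc1>>C[c:8]1[n:5][n:9][n:4][n:7]1-c1ccc(C#N)cc1`. C8 carries a methyl group and is bonded to N5, the inner end of the azide chain, which runs N5, N9, N4. C8 is also double-bonded to N7, and N7 carries a benzene ring with a cyano group at its para position. The terminal azide nitrogen is N4. As drawn, one bond forms, N7-N4, and it closes the ring. In the same step, C8-N5 gains double-bond character, and N7-C8 and N5-N9 each drop to a single bond. The product holds a five-membered ring of one carbon and four nitrogens.

The step drawn here, read from left to right, is an azide-tetrazole ring closure.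

What has to be known here? How high is the barrier, and which of several possible numbers deserves that name? Does the answer survive a change in the kind of energy, in the level of theory, or in the medium? And where does the step end?

A zero and a convention have to come first: what follows is electronic energy at ωB97M-V/def2-TZVP on geometries from B3LYP-D3(BJ)/def2-SVP in the gas phase wherever nothing else is named, with each barrier counted from the minimum at the reactant end of the path. The ring closure then meets a barrier of 15.7 kcal/mol in electronic energy above the minimum at the reactant end of the path at ωB97M-V/def2-TZVP//B3LYP-D3(BJ)/def2-SVP in the gas phase.

That figure leaves out vibrations, so what do they contribute? With the zero-point term included, the step shows a barrier of 15.2 kcal/mol in electronic energy with zero-point energy above the minimum at the reactant end of the path at ωB97M-V/def2-TZVP//B3LYP-D3(BJ)/def2-SVP in the gas phase. Enthalpy is the next kind to check, and the step has a barrier of 14.7 kcal/mol in enthalpy above the minimum at the reactant end of the path at ωB97M-V/def2-TZVP//B3LYP-D3(BJ)/def2-SVP in the gas phase.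

The free energy of activation is the difference in Gibbs free energy between the transition state and the starting minimum, the quantity that enters the rate constant of the step.

For this quantity, the calculation finds a barrier of 16.0 kcal/mol in free energy (harmonic, 1 atm) above the minimum at the reactant end of the path at ωB97M-V/def2-TZVP//B3LYP-D3(BJ)/def2-SVP in the gas phase. What does the choice of standard state do? The step shows a barrier of 16.0 kcal/mol in free energy (harmonic, 1 M) above the minimum at the reactant end of the path at ωB97M-V/def2-TZVP//B3LYP-D3(BJ)/def2-SVP in the gas phase. And the low modes? Their separate treatment brings a barrier of 15.8 kcal/mol in free energy (low modes after Grimme, 1 atm) above the minimum at the reactant end of the path at ωB97M-V/def2-TZVP//B3LYP-D3(BJ)/def2-SVP in the gas phase. With the standard state changed as well, the step has a barrier of 15.8 kcal/mol in free energy (low modes after Grimme, 1 M) above the minimum at the reactant end of the path at ωB97M-V/def2-TZVP//B3LYP-D3(BJ)/def2-SVP in the gas phase.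

A sceptic next asks whether all this depends on one functional, so the geometries stay and the level changes. On the geometries optimised at B3LYP-D3(BJ)/def2-SVP, the saddle point's and those of the minima on both sides, the barrier in electronic energy above the minimum at the reactant end of the path in the gas phase comes to 15.0 kcal/mol at B3LYP-D3(BJ)/def2-SVP, 18.6 kcal/mol at M06-2X/def2-TZVP, 16.6 kcal/mol at ωB97X-D/def2-SVP, 17.1 kcal/mol at ωB97X-D/def2-TZVP and 15.7 kcal/mol at ωB97M-V/def2-TZVP.

Each of these can be set against the level of the geometry itself. For the first comparison, in electronic energy in the gas phase, the change from B3LYP-D3(BJ)/def2-SVP to ωB97X-D/def2-SVP//B3LYP-D3(BJ)/def2-SVP raises the barrier, counted from the minimum at the reactant end of the path, by 1.6 kcal/mol. Next, in electronic energy in the gas phase, the change from B3LYP-D3(BJ)/def2-SVP to ωB97X-D/def2-TZVP//B3LYP-D3(BJ)/def2-SVP raises the barrier, counted from the minimum at the reactant end of the path, by 2.2 kcal/mol. Finally, in electronic energy in the gas phase, the change from B3LYP-D3(BJ)/def2-SVP to M06-2X/def2-TZVP//B3LYP-D3(BJ)/def2-SVP raises the barrier, counted from the minimum at the reactant end of the path, by 3.7 kcal/mol.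

What happens once a continuum surrounds the molecule? Going from the gas phase to a conductor-like polarizable continuum model of toluene at B3LYP-D3(BJ)/def2-SVP, in electronic energy, moves the barrier, counted from the minimum at the reactant end of the path, by 0.2 kcal/mol, which counts as about the same. With the second model of the same solvent, going from the gas phase to the SMD (solvation model based on density) continuum model of toluene at B3LYP-D3(BJ)/def2-SVP, in electronic energy, moves the barrier, counted from the minimum at the reactant end of the path, by 0.9 kcal/mol, which counts as about the same. Turning to the other solvent, going from the gas phase to a conductor-like polarizable continuum model of acetonitrile at B3LYP-D3(BJ)/def2-SVP, in electronic energy, moves the barrier, counted from the minimum at the reactant end of the path, by 0.5 kcal/mol, which counts as about the same. Its second model completes the set: going from the gas phase to the SMD (solvation model based on density) continuum model of acetonitrile at B3LYP-D3(BJ)/def2-SVP, in electronic energy, lowers the barrier, counted from the minimum at the reactant end of the path, by 1.3 kcal/mol.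

Where does the step lead?

The path has a -9.4 kcal/mol reaction energy in electronic energy between the minima at the two ends of the path at B3LYP-D3(BJ)/def2-SVP in the gas phase.

The step shows a -15.5 kcal/mol reaction energy in electronic energy between the minima at the two ends of the path at ωB97M-V/def2-TZVP//B3LYP-D3(BJ)/def2-SVP in the gas phase.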